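The groups at the reacting atoms can be read from the drawn step, `C[Si](C)(C)C[C@@H:9]1[CH2:3][O:5][C:2]1=O>>C[Si](C)(C)C[CH:9]=[C:2]=O.[CH2:3]=[O:5]`: C9 carries one hydrogen and a trimethylsilylmethyl group, C2 carries a carbonyl oxygen, C3 carries two hydrogens, and O5 carries nothing beyond its two ring bonds. The silicon bears three methyl groups and is joined to C9 through a methylene carbon outside the ring.

The step drawn here, read from left to right, is a [2+2] cycloreversion of a beta-lactone to a ketene and a carbonyl compound.

What is the molecule on the left? It is `C[Si](C)(C)C[C@@H:9]1[CH2:3][O:5][C:2]1=O`, a cyclic ester whose ring has four atoms: C9, C3, O5 and C2. C2 is the carbonyl carbon of the ester, O5 is its ring oxygen, and C3 is a ring methylene carbon bonded to O5 and to C9. C9 is drawn as a stereocentre, bonded to C2, to C3, to its hydrogen and to the side chain.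

Which ring bonds are lost? C9-C3 breaks and O5-C2 breaks, in the same step. These two bonds share no atom, so the ring parts into two fragments, one holding C9 and C2, the other holding C3 and O5. No new bond joins atoms that were apart, and no bond to silicon changes.

What is new in the two products? C9-C2 rises to a double bond, so C2 in the ketene `C[Si](C)(C)C[CH:9]=[C:2]=O` bears two double bonds, one to C9 and one to its oxygen, and C9 is no longer a stereocentre. C3-O5 rises to a double bond, and this gives formaldehyde, `C=O`, the carbonyl compound of the step.

Gas phase, electronic energies, barriers from the reactant at its lowest located minimum; the geometries come from B3LYP-D3(BJ)/def2-SVP.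

The barrier of this step: 56.1 kcal/mol at B3LYP-D3(BJ)/def2-SVP; 51.9 kcal/mol at B3LYP-D3(BJ)/def2-TZVP; the move, -4.2 kcal/mol.

In its class, 164 steps computed alike, the same change comes to -2.8 kcal/mol in the median and to between -3.6 kcal/mol and -2.3 kcal/mol in eight of ten: this step lies under the lower end of that span.

A next step of this class computed alike: its barrier at B3LYP-D3(BJ)/def2-SVP plus the class's median, give or take 0.8 kcal/mol, is what to expect at B3LYP-D3(BJ)/def2-TZVP: it held in eight of ten or more of these steps.

For this step the sum did not come within the allowance: 53.3 kcal/mol, 1.4 kcal/mol from its barrier at B3LYP-D3(BJ)/def2-TZVP; with nothing added the two barriers lie 4.2 kcal/mol apart; this step is itself among the 164 steps counted. B3LYP-D3(BJ)/def2-TZVP puts this step's barrier too low: on the same geometries ωB97M-V/def2-TZVP gives 60.4 kcal/mol.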